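Begin at the reactant end of the path, before any bond has started to change, and read what is drawn: `CCC[CH2:2][C:3]Cl>>CCC/[CH:2]=[CH:3]/Cl`. The step drawn here, read from left to right, is a 1,2-shift of hydrogen in a singlet carbene.

Take the left-hand molecule. What is it? A chain of five carbons whose end carbon, C3, is the carbene centre. How many neighbours does C3 have there? Two: the chlorine and C2. It carries no hydrogen at all. Now go one atom along the chain. C2 is a methylene carbon with four neighbours: C3, the named hydrogen H2, a second hydrogen, and a propyl chain, which holds the remaining three carbons. The reacting atoms are therefore C2, C3 and H2, with the chlorine directly on C3 and the propyl chain directly on C2.

Now the right-hand molecule. What has become of those atoms? It is an open-chain alkene with the same five carbons and the same chlorine. C3 now has three neighbours: C2, the chlorine and the former H2. C2 also has three: C3, its remaining hydrogen and the propyl chain. As drawn, the chlorine and the propyl chain stand on opposite sides of the double bond.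

Which bonds change between those two ends? Count them with me. H2-C2 breaks. H2-C3 forms. C2-C3 rises to a double bond. That makes one bond formed, one broken and one gaining order. Everything else in the drawing stays as it is: the propyl chain keeps its three carbons, the chlorine stays on C3, and the second hydrogen stays on C2. There is one molecule on the left and one on the right, with the same atoms on both sides, so nothing joins and nothing leaves.

What do you want to ask of the path between these two ends? Where on it does the saddle point lie, with H2 between C2 and C3, and where does that place this step among its like?

Counted from the minimum at the reactant end of the path, the energies are electronic, at B3LYP-D3(BJ)/def2-SVP in the gas phase; how far a bond has come is measured by the share made of its change in Wiberg bond order from end to end of the path. This step's barrier is 9.4 kcal/mol and its reaction energy -61.3 kcal/mol. At the saddle point H2-C3 measures 1.33 Å (bond order 0.45) and H2-C2 measures 1.30 Å (bond order 0.46). On the mean the two forming and breaking bonds have come 46% of their way at the saddle point; the 74 steps of its class computed alike show a median of 48%, eight of ten between 38% and 52%: this step lies inside that span. Cut in two at their median reaction energy, -53.6 kcal/mol, these steps part so: the more downhill half has its saddle points at a median of 44%, the other half at 51%: in this class the bonds have come less far at the saddle points of the more downhill steps; this step is of the more downhill half. Beside two other classes computed alike, from the most downhill on, each with its median reaction energy and the median of how far the bonds have come at its saddle points: this step's class, 74 steps: -53.6 kcal/mol, 48%; a Diels-Alder reaction of an azine with an alkene, 219 steps: -6.8 kcal/mol, 42%; a ring opening of an aziridine to an azomethine ylide, 51 steps: -1.2 kcal/mol, 58%. On a next step of this step's class allow for 10 points to either side of the class's median: eight of ten or more of its steps lie within that; less far the more downhill that next step is. At the more reliable ωB97M-V/def2-TZVP the median reaction energy for the Diels-Alder reaction of an azine with an alkene would be about -13 kcal/mol in place of -6.8 kcal/mol. At ωB97M-V/def2-TZVP the median reaction energy for the ring opening of an aziridine to an azomethine ylide would be about +7 kcal/mol in place of -1.2 kcal/mol, so over half of the steps counted for it are uphill, not downhill.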